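`FC(F)(F)c1ccc(/[CH:1]=[CH:6]/[CH2:9][SiH3:4])cc1>>FC(F)(F)c1ccc([C@@H:1]([CH:6]=[CH2:9])[SiH3:4])cc1`

`N#CC/[CH:1]=[CH:6]/[CH2:9][SiH3:4]>>N#CC[C@H:1]([CH:6]=[CH2:9])[SiH3:4]`

Read from left to right, both reactions drawn here are of one class: each is a 1,3-silyl shift of an allylsilane.

What stays the same in the 4-(trifluoromethyl)phenyl member and the cyanomethyl member is the working part of the molecule, an allyl chain with a silyl group on it. In both starting materials, C1 and C6 share a trans double bond, C6 is joined to the methylene carbon C9, and C9 carries Si4, a silicon atom with three hydrogens on it. The bond changes are also the same in both reactions: Si4-C1 forms and Si4-C9 breaks, while C6-C1 drops to a single bond and C9-C6 rises to a double bond. The silyl group thus ends up at the other end of the allyl chain. The one group that is changed sits directly on C1, the carbon that takes up the silicon. In the 4-(trifluoromethyl)phenyl member, C1 bears a benzene ring with a trifluoromethyl group at its para position. In the cyanomethyl member, C1 bears a methylene carbon with a cyano group on it. Each product has C1 as a stereocentre, carrying one hydrogen, the silyl group, the changed group and a vinyl group made of C6 and C9.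

A gap is called only where it is larger than 1.0 kcal/mol; the numbers compared are electronic energies at B3LYP-D3(BJ)/def2-SVP; one set of geometries, from the gas phase, serves both media; the two barriers have the same kind of zero: the reactant at its lowest located minimum.

In the gas phase one finds a barrier of 47.5 kcal/mol for the 4-(trifluoromethyl)phenyl member and of 51.5 kcal/mol for the cyanomethyl member; between the two lies a gap of 4.0 kcal/mol, the 4-(trifluoromethyl)phenyl member being the lower.

In a conductor-like polarizable continuum model of toluene the barrier is 46.9 kcal/mol for the 4-(trifluoromethyl)phenyl member and 50.8 kcal/mol for the cyanomethyl member; between the two lies a gap of 3.9 kcal/mol, the 4-(trifluoromethyl)phenyl member being the lower.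

From the gas phase to the conductor-like model of toluene the 4-(trifluoromethyl)phenyl member's barrier moves by -0.6 kcal/mol and the cyanomethyl member's by -0.7 kcal/mol; taken as the cyanomethyl member's barrier less the 4-(trifluoromethyl)phenyl member's, the gap is +4.0 kcal/mol in the gas phase and +3.9 kcal/mol in the conductor-like model of toluene, a move of 0.1 kcal/mol.

With 257 pairs of 198 reactions of this class counted, a gap moves by 0.2 kcal/mol in the median where a barrier moves by 0.6 kcal/mol (sizes alone), and by 0.5 kcal/mol or less in eight pairs of ten; where the gap is called in the gas phase, in 166 pairs, the order holds in the conductor-like model of toluene in 162, turns in none and is too close to call in 4; this pair is one of those counted.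

When a further pair of the class is taken up, the gap in the conductor-like model of toluene is estimated as the gap in the gas phase, plus or minus 0.5 kcal/mol in eight cases of ten; a single barrier is another matter: its median move, 0.6 kcal/mol, is at least twice the gap's, 0.2 kcal/mol; none of these numbers says how accurate the continuum model is.

This pair's own move of the gap, 0.1 kcal/mol, lies within the 0.5 kcal/mol that covers eight cases of ten; the 4-(trifluoromethyl)phenyl member has the lower barrier in the gas phase and in the conductor-like model of toluene alike: the order holds.

How often such an estimate holds was counted on some computed cases of the class; for further cases it may hold less often.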